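What does the step `[CH:4]#[N+:2][CH2-:9].CO[C@H](C)[CH:1]=[O:7]>>CO[C@H](C)[C@H:1]1[CH:4]=[N:2][CH2:9][O:7]1` make and break, and between which labelled atoms?

As drawn, from left to right, this step is a 1,3-dipolar cycloaddition of a nitrile ylide to a carbonyl group.

Two bonds form: C4-C1 and C9-O7. C1-O7, the double bond of the carbonyl group, drops to a single bond. The left side holds two molecules. `[CH:4]#[N+:2][CH2-:9]` is the nitrile ylide: C4 carries one hydrogen and a triple bond to N2, N2 bears the formal positive charge, and C9 is a methylene end with the formal negative charge. `CO[C@H](C)[CH:1]=[O:7]` is an aldehyde: C1 carries one hydrogen and a stereocentre that bears a methoxy group and a methyl group. The right side holds one molecule, `CO[C@H](C)[C@H:1]1[CH:4]=[N:2][CH2:9][O:7]1`, with a five-membered ring of one oxygen, one nitrogen and three carbons. The link between C4 and N2 is drawn triple on the left and double on the right, and the formal charges at N2 and C9 are gone. C1 is a new stereocentre, drawn with a defined configuration.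

Both reaction energies are taken between the separate, relaxed molecules of the two sides, the reactant side's energy being taken off the product side's; a single level serves throughout, B3LYP-D3(BJ)/def2-SVP in the gas phase, for geometries and harmonic frequencies too; throughout this class two molecules become one; free energies are for ideal gases at 298.15 K, each species at 1 atm. This step has an electronic reaction energy of -57.3 kcal/mol; in free energy it stands at -38.0 kcal/mol: a correction of +19.3 kcal/mol. Two molecules end as one, so free motion has turned into vibration: the entropy term alone comes to +14.2 kcal/mol; zero-point energy and thermal enthalpy make up the other +5.1 kcal/mol of the correction. Class aside, over 22,021 computed steps in which two molecules become one, none larger than 28 non-hydrogen atoms, around a median of +18.1 kcal/mol, four in five of the corrections lie from +16.1 kcal/mol to +19.7 kcal/mol; where no class is known, add 18.1 kcal/mol to the electronic reaction energy and keep a margin of 2.0 kcal/mol. That count is mostly of cycloadditions, though, and a whole class of any kind can lie outside its margin, often at about 15 kcal/mol. Among 51 counted steps of this class the median correction is +19.9 kcal/mol; +18.4 kcal/mol to +20.6 kcal/mol holds four in five; this step lies inside that range. With the class known, add 19.9 kcal/mol to a further step's electronic reaction energy to get the one in free energy, with a margin of 1.5 kcal/mol, that range's farthest reach from its median; what the margin covers is the correction's spread, not the error of a reaction energy. For this step the coarser estimate is -39.2 kcal/mol, the computed value -38.0 kcal/mol: 1.2 kcal/mol away, inside the coarser rule's margin of 2.0 kcal/mol. By the class's rule the estimate is -57.3 kcal/mol plus 19.9 kcal/mol, or -37.4 kcal/mol: a gap of 0.6 kcal/mol to the computed -38.0 kcal/mol, inside that rule's margin of 1.5 kcal/mol; on this step the class's rule is the closer of the two.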